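The bonds to be made and broken are named by the atom labels of the reaction `Cl[C:9]#[N+:6][N-:2]c1ccccc1.CO[CH:5]=[CH2:4]>>CO[C@H:5]1[C:9](Cl)=[N:6][N:2](c2ccccc2)[CH2:4]1`. The step drawn here, read from left to right, is a 1,3-dipolar cycloaddition of a nitrile imine to an alkene. Two bonds have to be made, C9-C5 and N2-C4, and no bond has to be broken outright: every pair of atoms joined in a reactant stays joined in the product. The nitrile imine `Cl[C:9]#[N+:6][N-:2]c1ccccc1` is an open chain of three heavy atoms, C9, N6 and N2. As drawn, C9 carries a chlorine atom and is tied to N6 by a triple bond; N6 bears a formal positive charge, and N2 bears a formal negative charge and a phenyl group. The alkene `[CH2:4]=[CH:5]OC` has its double bond between C5 and C4. C5 carries a methoxy group, attached through oxygen, and one hydrogen; C4 is a methylene end with two hydrogens. The new bonds join the ends of the chain to the two alkene carbons: the chlorine-bearing C9 is joined to the methoxy-bearing C5, and the phenyl-bearing N2 is joined to the methylene carbon C4. C9-N6 drops to a double bond, and C5-C4 drops to a single bond. N6-N2 is drawn as a single bond on both sides of the arrow. The product `CO[C@@H:5]1[CH2:4][N:2](c2ccccc2)[N:6]=[C:9]1Cl` is a neutral molecule with a new five-membered ring made up of C5, C9, N6, N2 and C4. In this ring C9 bears the chlorine atom and a double bond to N6, and C5 is a stereocentre drawn in one configuration. Electronic energies in the gas phase, barriers from the separated molecules; both levels on geometries from B3LYP-D3(BJ)/def2-SVP. 10.3 kcal/mol at B3LYP/def2-SVP, 2.1 kcal/mol at B3LYP-D3(BJ)/def2-SVP: this step's barrier moves by -8.2 kcal/mol between the two. The class's own record, 173 steps computed alike: a median move of -6.6 kcal/mol, eight of ten from -7.9 kcal/mol to -5.7 kcal/mol: this step lies under the lower end of that span. A next step of this class computed alike: its barrier at B3LYP/def2-SVP plus the class's median, give or take 1.3 kcal/mol, is what to expect at B3LYP-D3(BJ)/def2-SVP: it held in eight of ten or more of these steps. For this step the sum did not come within the allowance: 3.7 kcal/mol, 1.6 kcal/mol from its barrier at B3LYP-D3(BJ)/def2-SVP.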